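`CC(C)(C)O[C:3](/[CH:6]=[CH:2]\[CH:7]=[CH:4]\C)=[C:8]=O`

You have one bond to make here, C8-C4, and none to break outright; the reaction as drawn is `CC(C)(C)O[C:3](/[CH:6]=[CH:2]\[CH:7]=[CH:4]\C)=[C:8]=O>>CC(C)(C)O[C:3]1=[CH:6][CH:2]=[CH:7][C@@H:4](C)[C:8]1=O`. As drawn, from left to right, this step is a six-electron ring closure of a dienylketene to a cyclohexa-2,4-dienone.

What are you looking at on the left? An open chain. C8 is the ketene carbon: it carries its oxygen by a double bond and is doubly bonded to C3 as well. C3 bears a tert-butoxy group through that group's oxygen and is singly bonded to C6. From C6 the chain runs on through a double bond to C2, a single bond to C7 and a double bond to C4, and C4 carries one hydrogen and a methyl group. As drawn, C3 and C7 stand cis across C6-C2, and C2 and the methyl group stand trans across C7-C4.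

Where does the new bond go? It joins the ketene carbon C8 to the chain end C4. Every other change is a change of order along the chain. C8-C3 drops to a single bond. C6-C2 drops to a single bond, and C7-C4 drops to a single bond too. C3-C6 rises to a double bond, and C2-C7 rises to a double bond.

And what is new on the right? A six-membered ring of C3, C6, C2, C7, C4 and C8. C8 is now a ring ketone carbon, and C4 is a stereocentre bearing its hydrogen and methyl group. The tert-butoxy group stays on C3.

Gas phase, electronic energies, barriers from the reactant at its lowest located minimum; the geometries come from B3LYP-D3(BJ)/def2-SVP. -0.6 kcal/mol: by so much this step's barrier moves from M06-2X/def2-TZVP, 8.7 kcal/mol, to ωB97M-V/def2-TZVP, 8.1 kcal/mol. For that change the class's median is -0.7 kcal/mol over 66 steps computed alike; eight of ten lie between -1.1 kcal/mol and -0.5 kcal/mol; this step lies inside that span. What to allow for on a next step of this class computed alike: 0.4 kcal/mol around the barrier at M06-2X/def2-TZVP with the class's median added, as in eight of ten or more of these steps. For this step the sum is 8.0 kcal/mol and the barrier at ωB97M-V/def2-TZVP 8.1 kcal/mol: 0.1 kcal/mol apart, within the allowance; taken as it is, the barrier at M06-2X/def2-TZVP misses that at ωB97M-V/def2-TZVP by 0.6 kcal/mol; this step is itself among the 66 steps counted.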